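`C[C:1]#[CH:3].Fc1c(F)c(F)c([S:5][OH:8])c(F)c1F`

How do I work out which way this fluorinated sulfur compound adds across propyne?

Which carbon of the triple bond ends up holding the sulfur, C1 or C3? Start from the two molecules, `C[C:1]#[CH:3]` and `Fc1c(F)c(F)c([S:5][OH:8])c(F)c1F`. In the alkyne, C1 carries the methyl group and C3 carries one hydrogen of its own, so C1 is the substituted end of the triple bond and C3 is the terminal end. In the partner, S5 bears the pentafluorophenyl ring and O8, and O8 bears H8. That hydrogen is the one that moves: it goes from oxygen to carbon in the same step in which sulfur attaches to the other carbon of the triple bond. S5 and O8 stay bonded throughout.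

This leaves two ways to pair the atoms. One is drawn as `C[C:1]#[CH:3].Fc1c(F)c(F)c([S:5][OH:8])c(F)c1F>>C[C:1](=[CH2:3])[S@:5](c1c(F)c(F)c(F)c(F)c1F)=[O:8]`. Here C3-H8 forms, C1-S5 forms and O8-H8 breaks. The product, `[CH2:3]=[C:1](C)[S@@:5](=[O:8])c1c(F)c(F)c(F)c(F)c1F`, has C1 holding the methyl group and S5, while C3 has become a terminal methylene end that includes the former H8.

The other way is drawn as `C[C:1]#[CH:3].Fc1c(F)c(F)c([S:5][OH:8])c(F)c1F>>C/[CH:1]=[CH:3]/[S@:5](c1c(F)c(F)c(F)c(F)c1F)=[O:8]`. The two carbons swap roles: C1-H8 forms, C3-S5 forms and O8-H8 breaks. The product, `C/[CH:1]=[CH:3]/[S@@:5](=[O:8])c1c(F)c(F)c(F)c(F)c1F`, has C1 holding the methyl group and the former H8, while C3 holds its own hydrogen and S5. On each path two bonds form and one breaks, the triple bond between C1 and C3 ends as a double bond, and the single bond between S5 and O8 rises to a double bond. The two products are isomers, differing only in where the sulfur and the moved hydrogen stand.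

So three things are open. What do the changing bonds look like at each transition state? How high is each barrier? And what sets the two transition states apart?

Take the path that sends S5 to C1. The optimised structure has C3-H8 at 1.37 Å and C1-S5 at 2.46 Å and O8-H8 at 1.22 Å at the transition state of the sulfur at more substituted carbon path. To judge progress along a bond we need a measure, and by bond order is meant the Wiberg bond order in the IAO basis, at B3LYP-D3(BJ)/def2-SVP. On the moving hydrogen, O8-H8 and C3-H8 are about equally far along at the transition state of the sulfur at more substituted carbon path.

Now turn to the path that sends S5 to C3. Here the calculation finds C1-H8 at 1.39 Å and C3-S5 at 2.38 Å and O8-H8 at 1.21 Å at the transition state of the sulfur at less substituted carbon path. For the hydrogen on this path, at the transition state of the sulfur at less substituted carbon path, O8-H8 and C1-H8 are about equally far along. And where do these saddle points stand along their paths? The transition state is central in both paths.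

Next come the heights, and for these the level is ωB97M-V/def2-TZVP//B3LYP-D3(BJ)/def2-SVP in the gas phase, the energies are given in electronic energy and a barrier is counted from the separated molecules, unless something else is named. Setting the two paths side by side, going from the sulfur at more substituted carbon path to the sulfur at less substituted carbon path raises the barrier in electronic energy above the separated molecules at ωB97M-V/def2-TZVP//B3LYP-D3(BJ)/def2-SVP in the gas phase by 3.4 kcal/mol, from 16.9 kcal/mol to 20.3 kcal/mol. In the verdict of these numbers, the sulfur at more substituted carbon path is favoured over the sulfur at less substituted carbon path, of the paths computed.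

What about the products at the far side of each path? The reaction energy in electronic energy between the separate, relaxed molecules of the two sides at ωB97M-V/def2-TZVP//B3LYP-D3(BJ)/def2-SVP in the gas phase on the sulfur at more substituted carbon path, -25.5 kcal/mol, and that on the sulfur at less substituted carbon path, -24.6 kcal/mol, are about the same.

And the transition states themselves? The two paths are about the same in the O8-H8 distance, the mean share of their change in bond order that the three forming and breaking bonds have made and the synchronicity, all at the transition state. The pairs left to hold next to each other are the two carbon-sulfur distances and the two carbon-hydrogen distances given above, each at its own carbon.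

One further view comes from the level used for the geometries: the barrier in electronic energy above the separated molecules at B3LYP-D3(BJ)/def2-SVP in the gas phase on the sulfur at more substituted carbon path, 10.5 kcal/mol, is lower than that on the sulfur at less substituted carbon path, 14.4 kcal/mol.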